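`COC(=O)[N-:9][N+:7](C)=[CH2:3].Fc1ccc([C:4]#[CH:6])cc1>>COC(=O)[N:9]1[N:7](C)[CH2:3][CH:6]=[C:4]1c1ccc(F)cc1`

`COC(=O)[N-:9][N+:7](C)=[CH2:3].c1ccc([C:4]#[CH:6])nc1>>COC(=O)[N:9]1[N:7](C)[CH2:3][CH:6]=[C:4]1c1ccccn1`

As drawn, from left to right, either reaction is a 1,3-dipolar cycloaddition of an azomethine imine to an alkyne.

What stays the same in both reactions is the azomethine imine and the pair of atoms it bonds to on the alkyne. The azomethine imine is a chain of three atoms, C3, N7 and N9. C3 is a methylene end doubly bonded to N7, which carries a methyl group and the formal positive charge. N9 carries the formal negative charge and a methoxycarbonyl group. The partner is a terminal alkyne, with a hydrogen on C6 and an aromatic ring on C4. In each reaction two bonds form: C3-C6 and N9-C4. No bond breaks outright: C3-N7 drops to a single bond, and the triple bond C6-C4 drops to a double bond.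

The one group changed is the ring on C4, an atom that gains a bond. In the 4-fluorophenyl member it is a benzene ring with fluorine at the position opposite the link to C4. In the 2-pyridyl member it is a pyridine ring, joined to C4 through the carbon next to the ring nitrogen. Each product is a five-membered ring of N9, N7, C3, C6 and C4, with the two nitrogens as neighbours. N9 keeps the methoxycarbonyl group, N7 keeps the methyl group, and C3 is now a ring methylene.

One set of geometries, from B3LYP-D3(BJ)/def2-SVP, serves both levels; the zero of both barriers is the separated molecules; every barrier below is an electronic energy in the gas phase; two barriers that lie 1.0 kcal/mol or less apart count as too close to call.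

The 4-fluorophenyl member comes to a barrier of 8.0 kcal/mol at M06-2X/def2-TZVP, the 2-pyridyl member to one of 5.7 kcal/mol; between the two lies a gap of 2.3 kcal/mol, the 2-pyridyl member being the lower.

At ωB97M-V/def2-TZVP one finds a barrier of 6.6 kcal/mol for the 4-fluorophenyl member and of 4.3 kcal/mol for the 2-pyridyl member: the 2-pyridyl member has the lower barrier, by 2.3 kcal/mol.

Set against M06-2X/def2-TZVP, ωB97M-V/def2-TZVP moves the 4-fluorophenyl member's barrier by -1.4 kcal/mol and the 2-pyridyl member's by -1.4 kcal/mol: taken as the 2-pyridyl member's barrier less the 4-fluorophenyl member's, the gap is -2.3 kcal/mol before the change and after, the same to the tenth.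

Across 79 counted pairs of 92 reactions in this class, the sizes of the moves have these medians: 0.9 kcal/mol for a barrier, 0.2 kcal/mol for a gap; for eight of ten gaps the move is 0.3 kcal/mol or less; counted over the 59 pairs whose gap is called at M06-2X/def2-TZVP: the same order at ωB97M-V/def2-TZVP in 59, the other order in none, too close to call in none; this pair is among those counted.

Where a further pair of the class comes in, take the gap at M06-2X/def2-TZVP as the estimate of the gap at ωB97M-V/def2-TZVP, usually to within 0.3 kcal/mol; a single barrier is another matter: its median move, 0.9 kcal/mol, is at least twice the gap's, 0.2 kcal/mol; how true either level is lies outside these numbers.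

The gap of this pair moves by 0.0 kcal/mol, which lies within the 0.3 kcal/mol that covers eight cases of ten; the order of the two holds, with the 2-pyridyl member the lower at M06-2X/def2-TZVP as at ωB97M-V/def2-TZVP.

How often such an estimate holds was counted on some computed cases of the class; for further cases it may hold less often.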